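In the step `C=[C:8](C)[C:4](=O)[NH:7]CN>>NC[N:7]=[C:4]=O.C=[CH:8]C`, which of the bonds C8-H7, N7-H7, C4-C8 and N7-C4 are made, which are broken, and where does the barrier of the step stand among its class? Its class: steps of two public data sets, computed anew, in which bonds between the same elements form, break and change their order in the same pattern.

C8-H7 has to be made, N7-H7 and C4-C8 have to be broken, and N7-C4 rises to a double bond. One molecule stands on the left of the arrow and two on the right: the reactant is an amide, `C=[C:8](C)[C:4](=O)[NH:7]CN`, and the products are an isocyanate, `NC[N:7]=[C:4]=O`, and propene, `C=[CH:8]C`. In the reactant, C4 is the carbonyl carbon, with a double bond to its oxygen and single bonds to N7 and C8. N7 is the amide nitrogen and bears C4, H7 and an aminomethyl group, a methylene carbon that ends in a primary amino group. C8 is an alkene carbon: it bears C4, a methyl group and a double bond to a terminal methylene carbon. H7 is the one hydrogen on N7, and it passes from N7 to C8, the same carbon that is cut from C4. The methyl group, the carbon-carbon double bond at C8, the carbonyl oxygen and the aminomethyl group stand on both sides of the arrow as drawn. At the saddle point the reacting atoms C8, C4, N7 and H7 form a ring of four atoms. New in the isocyanate is the double bond N7-C4, so C4 now bears two double bonds, one to N7 and one to oxygen; new in propene is C8-H7, with the former H7 on C8 in the place of C4.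

The geometries come from B3LYP-D3(BJ)/def2-SVP; the barriers, electronic energies in the gas phase, count from the minimum at the reactant end of the path. The barrier of this step: 78.0 kcal/mol at B3LYP/def2-SVP; 78.4 kcal/mol at B3LYP-D3(BJ)/def2-SVP; the move, +0.4 kcal/mol. The 175 steps of its class computed alike show 0.0 kcal/mol in the median for that change, eight of ten between -0.5 kcal/mol and +0.6 kcal/mol: this step lies inside that span. Between B3LYP/def2-SVP and B3LYP-D3(BJ)/def2-SVP the class's median move is small, 0.0 kcal/mol: on a next step of this class computed alike it is the allowance that counts: 0.6 kcal/mol around the barrier at B3LYP/def2-SVP with the median added, as in eight of ten or more of these steps. For this step the sum is 78.0 kcal/mol and the barrier at B3LYP-D3(BJ)/def2-SVP 78.4 kcal/mol: 0.4 kcal/mol apart, within the allowance; with nothing added the two barriers lie 0.4 kcal/mol apart; this step is one of the 175 steps counted.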